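The forecaster thought first of a ring closure across a four-atom conjugated chain. That much can be checked against the drawing. The reactant `C/[N:2]=[C:5](O)/[CH:7]=[CH:9]\C` has N2 doubly bonded to C5, C5 carries the hydroxy group and is joined to C7, and C7 is doubly bonded to C9, which bears a methyl group. N2 has its own methyl group. The product `C[N:2]1[C:5](O)=[CH:7][CH:9]1C` is a four-membered ring made of N2, C5, C7 and C9. Going by the drawn structures, C9-N2 forms. C7-C9 drops to a single bond. C5-C7 rises to a double bond. C5-N2 drops to a single bond. The reacting atoms at the saddle point make a ring of four.

Now the forecaster's chain of thought, kept short for my own use. The forecaster reasoned that the product would give up the conjugation of the open chain for a small ring. It reasoned that the hydroxy group on C5 would do nothing to ease that cost. The closure was therefore expected to cost energy overall. From that cost the forecaster inferred that the transition state should look like the product in geometry. It thought that the two ends would have to turn and approach closely before the new bond could pay back the lost conjugation. The barrier was expected to lie above that of ordinary pericyclic steps. The forming bond was expected to be already short at the saddle point. The forecaster held that the substituents would only tune the energies.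

On to the calculation, geometry before energy. As for the course of the path, the path has a single stage. At the saddle point the calculation gives C9-N2 measuring 2.06 Å at the transition state, and the closed ring then shows C9-N2 measuring 1.51 Å at the product end of the path.

A note on definitions before the electronic picture: bond orders are Wiberg bond orders in the IAO basis and charges are IAO charges, at B3LYP-D3(BJ)/def2-SVP. The calculation gives C9-N2 with a bond order of 0.50 at the transition state, and on that scale C9-N2 has made 49% of its change in bond order. The three bonds of the old chain come out as C7-C9 with a bond order of 1.31, C5-C7 with a bond order of 1.36 and C5-N2 with a bond order of 1.40. For the charges on the two ends I want both places on the path. The starting minimum has a charge of -0.07 e on C9 at the reactant end of the path and a charge of -0.34 e on N2. The saddle point has a charge of 0.06 e on C9 at the transition state and a charge of -0.31 e on N2.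

How high is the climb? The convention comes before any energy: energies are given in electronic energy at ωB97M-V/def2-TZVP//B3LYP-D3(BJ)/def2-SVP in the gas phase, unless something else is named, and a barrier is counted from the minimum at the reactant end of the path. The calculation gives a barrier of 49.2 kcal/mol in electronic energy above the minimum at the reactant end of the path at ωB97M-V/def2-TZVP//B3LYP-D3(BJ)/def2-SVP in the gas phase. To see what the choice of functional does, note that on this one geometry the barrier in electronic energy above the minimum at the reactant end of the path in the gas phase comes to 49.2 kcal/mol at B3LYP-D3(BJ)/def2-SVP, 50.6 kcal/mol at M06-2X/def2-TZVP and 49.2 kcal/mol at ωB97M-V/def2-TZVP. For the whole step from open chain to ring the calculation gives a reaction energy of 19.7 kcal/mol in electronic energy between the minima at the two ends of the path at ωB97M-V/def2-TZVP//B3LYP-D3(BJ)/def2-SVP in the gas phase.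

Verdicts, item by item. On the height of the climb: the blind forecast of 42.0 kcal/mol for the barrier in electronic energy above the minimum at the reactant end of the path at ωB97M-V/def2-TZVP//B3LYP-D3(BJ)/def2-SVP in the gas phase came out 7.2 kcal/mol too low. On where the saddle point sits along the path: the blind forecast that the transition state would be late does not hold: the transition state is central. On the new bond: the blind forecast of 2.05 Å for C9-N2 at the transition state came out 0.01 Å too short, which counts as a hit.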